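In `FC(F)(F)C/[C:9](=[O+:1]/[O-:2])[CH2:3]C(F)(F)F>>FC(F)(F)C/[C:9]([O:1][OH:2])=[CH:3]\C(F)(F)F` you have one bond to make, H3-O2, and one to break, H3-C3. As drawn, from left to right, this step is a 1,4-shift of a hydrogen from the syn alkyl group of a carbonyl oxide to its end oxygen. What is the reactant? It is a carbonyl oxide: C9 is double-bonded to O1, O1 carries the formal positive charge, and O2, joined to O1, carries the formal negative charge. What else sits on C9? Two trifluoroethyl groups, drawn alike, and one of them is the group that reacts. Its methylene carbon is C3, which bears H3, another hydrogen and a trifluoromethyl group. Where does H3 end up? On O2, the end oxygen of the carbonyl oxide. And what is new in the product? It is a hydroperoxide with no formal charges: H3-O2 is the new bond, C9-O1 drops to a single bond, and C3-C9 rises to a double bond. C3 now bears one hydrogen and its trifluoromethyl group, and C9 bears O1 and the remaining trifluoroethyl group. Electronic energies in the gas phase, barriers from the reactant at its lowest located minimum; both levels on geometries from B3LYP-D3(BJ)/def2-SVP. This step's barrier reads 13.7 kcal/mol at B3LYP/def2-SVP and 13.9 kcal/mol at B3LYP-D3(BJ)/def2-SVP, a move by +0.2 kcal/mol. In its class, 52 steps computed alike, the same change comes to +0.2 kcal/mol in the median and to between -0.6 kcal/mol and +1.9 kcal/mol in eight of ten: this step lies inside that span. In the median the class hardly moves, by +0.2 kcal/mol: what matters is the allowance; for a next step computed alike expect the barrier at B3LYP-D3(BJ)/def2-SVP within 1.7 kcal/mol of its barrier at B3LYP/def2-SVP plus the class's median: of the steps counted, eight of ten or more bear that out. Left as it stands, this step's 13.7 kcal/mol at B3LYP/def2-SVP lies 0.2 kcal/mol from its barrier at B3LYP-D3(BJ)/def2-SVP; once the median is added the distance is 0.0 kcal/mol (the sum: 13.9 kcal/mol): within the allowance. This step is itself among the 52 steps counted.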